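`C[S@:7](=[O:8])[C:9](C)(CCC(F)F)[CH3:4]`

Note to self: one starting molecule, two kinds of hydrogen to lose. Both paths begin from `C[S@@:7](=[O:8])[C:9](C)(C)[CH2:6]CC(F)F`. Reading it off: S7 carries a methyl group and O8, and it is bonded to C9. C9 has two methyl groups and a chain that starts with a methylene carbon and ends in a difluoromethyl group. C9 has no hydrogen of its own. C6 is that methylene carbon of the chain, and C4 is one of the two methyl carbons.

One path, the methylene hydrogen path, is drawn as `C[S@@:7](=[O:8])[C:9](C)(C)[CH2:6]CC(F)F>>C[S:7][OH:8].C[C:9](C)=[CH:6]CC(F)F`. Here O8 takes H6 from C6: H6-O8 forms, H6-C6 breaks, C9-S7 breaks, S7-O8 drops from a double to a single bond, and C6 and C9 end up joined by a double bond. The other, the methyl hydrogen path, is drawn as `C[S@:7](=[O:8])[C:9](C)(CCC(F)F)[CH3:4]>>C[S:7][OH:8].C[C:9](CCC(F)F)=[CH2:4]`. Here O8 takes H4 from C4: H4-O8 forms, H4-C4 breaks, C9-S7 breaks, S7-O8 drops from a double to a single bond, and C4 and C9 end up joined by a double bond. The reactants drawn for the two paths are mirror images, but either enantiomer can take either path. In each path two bonds break and one forms. Both paths give `CSO`, and the alkene is what differs: `CC(C)=CCC(F)F` from the methylene hydrogen path, `C=C(C)CCC(F)F` from the methyl hydrogen path.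

Open questions for later me. What do the changing bonds look like at each transition state? What barrier does each path have from the shared reactant? Do the two paths come apart in energy, and where do their transition states differ?

One convention for the bond talk: by bond order is meant the Wiberg bond order in the IAO basis, by charge the IAO charge, at B3LYP-D3(BJ)/def2-SVP.

Start with the methylene hydrogen path. Its saddle point shows lengths of 1.30 Å for H6-O8 and 1.31 Å for H6-C6 and 2.51 Å for C9-S7 at the transition state of the methylene hydrogen path. Now the methyl hydrogen path, with the corresponding three bonds under its own labels. Its saddle point shows lengths of 1.29 Å for H4-O8 and 1.32 Å for H4-C4 and 2.50 Å for C9-S7 at the transition state of the methyl hydrogen path.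

Next question: how high do these two transition states stand over the shared reactant? The convention comes here: unless something else is named, an energy here is an electronic energy at ωB97M-V/def2-TZVP on geometries from B3LYP-D3(BJ)/def2-SVP in the gas phase and a barrier is counted from the reactant at its lowest located minimum. Both barriers side by side: the barrier in electronic energy above the reactant at its lowest located minimum at ωB97M-V/def2-TZVP//B3LYP-D3(BJ)/def2-SVP in the gas phase on the methylene hydrogen path, 33.7 kcal/mol, and that on the methyl hydrogen path, 34.2 kcal/mol, are about the same. Put as a gap, the barrier in electronic energy above the reactant at its lowest located minimum at ωB97M-V/def2-TZVP//B3LYP-D3(BJ)/def2-SVP in the gas phase of the methyl hydrogen path and that of the methylene hydrogen path lie 0.5 kcal/mol apart, which counts as about the same. For the fork in these notes, the methylene hydrogen path and the methyl hydrogen path lie too close to name a winner.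

Now the product side of each path: the reaction energy in electronic energy between the separate, relaxed molecules of the two sides at ωB97M-V/def2-TZVP//B3LYP-D3(BJ)/def2-SVP in the gas phase on the methylene hydrogen path, 16.3 kcal/mol, and that on the methyl hydrogen path, 17.3 kcal/mol, are about the same.

Then the transition states themselves, one question at a time. How do the two bonds to the moving hydrogen compare in progress? H6-C6 and H6-O8 are about equally far along at the transition state of the methylene hydrogen path, and at the transition state of the methyl hydrogen path, H4-C4 and H4-O8 are about equally far along. Where does each transition state stand between the two ends of its path? The transition state is central in both paths. And the heavy atoms that both paths share? The two paths are about the same in the C9-S7 distance, the charge on C9, the charge on S7 and the charge on O8, all at the transition state.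

That leaves the atoms that differ: the moving hydrogen and the carbon it departs from. In the calculation the methylene side has H6 with a charge of 0.22 e at the transition state of the methylene hydrogen path and C6 with a charge of -0.29 e. The methyl side has H4 with a charge of 0.23 e at the transition state of the methyl hydrogen path and C4 with a charge of -0.44 e.

A second pair of barriers for the same two paths: the barrier in electronic energy above the reactant at its lowest located minimum at B3LYP-D3(BJ)/def2-SVP in the gas phase on the methylene hydrogen path, 21.6 kcal/mol, is lower than that on the methyl hydrogen path, 22.7 kcal/mol.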